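`Clc1ccc(/[CH:8]=[S+:4]/[O-:5])cc1.C[C:3]#[CH:9]`

Look at the two reactions as drawn. One partner is the same in both: `[CH:9]#[C:3]C`, with a methyl group on C3 and a hydrogen on C9. The other partner is a chain of three atoms, C8, S4 and O5, and here lies the one difference: `[O-:5]/[S+:4]=[CH:8]/c1ccc(Cl)cc1` carries a 4-chlorophenyl group on C8, and `CC(C)/[CH:8]=[S+:4]/[O-:5]` carries an isopropyl group on that same atom. Is C8 a bystander? It is a reacting atom, as you can see in the labelled reaction: `Clc1ccc(/[CH:8]=[S+:4]/[O-:5])cc1.C[C:3]#[CH:9]>>C[C:3]1=[CH:9][C@H:8](c2ccc(Cl)cc2)[S:4][O:5]1`. C8-C9 forms, O5-C3 forms, and a ring of five atoms closes, with S4 between C8 and O5. C8-S4 drops to a single bond and C3-C9 to a double bond in the same step. The changed group sits directly on an atom that takes up a new bond, while O5 and C3 stand two bonds away from C8.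

That leaves you two questions. What does swapping the group on C8 do to the barrier? And which of the two new bonds looks different at the transition state, the one at C8 or the one at O5?

Now for energies. Barriers are counted from the separated molecules; unless something else is named they are given in electronic energy, in the gas phase, at ωB97M-V/def2-TZVP//B3LYP-D3(BJ)/def2-SVP. What does the swap do? In the calculation, going from the isopropyl member to the 4-chlorophenyl member lowers the barrier in electronic energy above the separated molecules at ωB97M-V/def2-TZVP//B3LYP-D3(BJ)/def2-SVP in the gas phase by 2.6 kcal/mol, from 20.9 kcal/mol to 18.3 kcal/mol. And with the method that optimised the structures? The barrier in electronic energy above the separated molecules at B3LYP-D3(BJ)/def2-SVP in the gas phase for the isopropyl member, 10.7 kcal/mol, is higher than that for the 4-chlorophenyl member, 9.6 kcal/mol.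

Now open the two transition states, and keep one convention in mind: the bond orders are of Wiberg's kind, in the IAO basis, at B3LYP-D3(BJ)/def2-SVP. Where on the path do they stand? The transition state is early in both members. Begin with C8-C9, the bond that forms on the carbon carrying the group. Compare it, and the progress of both new bonds, across the pair: the two members are about the same in the C8-C9 distance, the share of its change in bond order that C8-C9 has made and the share of its change in bond order that O5-C3 has made, all at the transition state. Then go round the ring to O5-C3, the bond that forms at the other end of the chain. How long is it in each member? O5-C3 at the transition state of the isopropyl member, 2.31 Å, is longer than that bond at the transition state of the 4-chlorophenyl member, 2.24 Å.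

Where does each step end? Both members reach the ring, and the calculation sets the two side by side: the reaction energy in electronic energy between the separate, relaxed molecules of the two sides at ωB97M-V/def2-TZVP//B3LYP-D3(BJ)/def2-SVP in the gas phase for the isopropyl member, -54.2 kcal/mol, and that for the 4-chlorophenyl member, -53.5 kcal/mol, are about the same.

Does the barrier go along with the O5-C3 distance at the transition state in this pair?

In this pair the lower barrier in electronic energy above the separated molecules at ωB97M-V/def2-TZVP//B3LYP-D3(BJ)/def2-SVP in the gas phase goes with the shorter O5-C3 distance at the transition state.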